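`Cl[C:8]1=[CH:7][CH:5]=[CH:9]C1.O=C1C=CC(=O)[CH:4]=[C:3]1Cl`

Six atoms carry all the change in this step: C8, C7, C5 and C9 of the diene `Cl[C:8]1=[CH:7][CH:5]=[CH:9]C1`, and C3 and C4 of the chloroquinone `O=C1C=CC(=O)[CH:4]=[C:3]1Cl`. At the saddle point these reacting atoms form a ring of six, in the exo shape. Reading the drawn structures is enough to see what has to happen. C8-C4 forms and C9-C3 forms. C8-C7 drops to a single bond, and C5-C9 drops to a single bond. C7-C5 rises to a double bond. C4-C3 drops to a single bond. C8 bears a chlorine and so does C3; in the product `O=C1C=CC(=O)[C@@H:4]2[C@:8]3(Cl)C[C@@H:9]([CH:5]=[CH:7]3)[C@:3]12Cl` each of these two carbons is joined to four non-hydrogen neighbours.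

What must be known before any height is quoted? A barrier needs a zero, a kind of energy, a medium and a level, and the geometries need an origin. The saddle point and the minima on both sides were optimised at B3LYP-D3(BJ)/def2-SVP; every other level is a single point on those structures. As for the convention, barriers are counted from the separated molecules; unless something else is named they are given in electronic energy, in the gas phase, at B3LYP-D3(BJ)/def2-SVP.

How high is the saddle point at the geometry's own level? The optimisation leaves a barrier in electronic energy above the separated molecules at B3LYP-D3(BJ)/def2-SVP in the gas phase that comes to 8.7 kcal/mol.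

What does a second level say on the same structures? The single points yield a barrier in electronic energy above the separated molecules at M06-2X/6-31G(d)//B3LYP-D3(BJ)/def2-SVP in the gas phase that comes to 11.7 kcal/mol. And a third? There the calculation finds a barrier in electronic energy above the separated molecules at ωB97M-V/def2-TZVP//B3LYP-D3(BJ)/def2-SVP in the gas phase that comes to 15.2 kcal/mol.

A barrier says nothing yet about where the step ends. How does the product stand against the two separate reactants? The geometry's own level returns a -22.1 kcal/mol reaction energy in electronic energy between the separate, relaxed molecules of the two sides at B3LYP-D3(BJ)/def2-SVP in the gas phase. The second level has a -27.1 kcal/mol reaction energy in electronic energy between the separate, relaxed molecules of the two sides at M06-2X/6-31G(d)//B3LYP-D3(BJ)/def2-SVP in the gas phase. The third comes to a -25.6 kcal/mol reaction energy in electronic energy between the separate, relaxed molecules of the two sides at ωB97M-V/def2-TZVP//B3LYP-D3(BJ)/def2-SVP in the gas phase.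

What remains to ask is how each barrier stands against that of the geometry's own level, taken in the same order of levels. For the second level, going from B3LYP-D3(BJ)/def2-SVP to M06-2X/6-31G(d)//B3LYP-D3(BJ)/def2-SVP, in electronic energy in the gas phase, raises the barrier, counted from the separated molecules, by 3.0 kcal/mol. For the third, going from B3LYP-D3(BJ)/def2-SVP to ωB97M-V/def2-TZVP//B3LYP-D3(BJ)/def2-SVP, in electronic energy in the gas phase, raises the barrier, counted from the separated molecules, by 6.5 kcal/mol.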